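The question is which bonds change between the labelled atoms of the reaction `C/[CH:7]=[S+:4]/[O-:5].O=C(C1CC1)[CH:6]=[CH2:9]>>C[C@@H:7]1[S:4][O:5][CH2:9][C@@H:6]1C(=O)C1CC1`, and what the barrier of this step comes to at two levels of theory, set beside the other steps of its class.

In the sulfine `C/[CH:7]=[S+:4]/[O-:5]`, C7 carries a methyl group and one hydrogen and is doubly bonded to S4; S4 carries a formal positive charge, and O5, singly bonded to S4, carries a formal negative charge. In the ketone `[CH2:9]=[CH:6]C(=O)C1CC1`, C9 is a methylene end doubly bonded to C6, and C6 carries one hydrogen and the carbonyl group, whose carbon also bears a cyclopropyl ring. The step drawn here, read from left to right, is a 1,3-dipolar cycloaddition of a sulfine (a thiocarbonyl oxide) to an alkene.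

The sulfine brings three atoms to the step, C7, S4 and O5, and the alkene brings two, C6 and C9. Two bonds form: C7-C6 joins the sulfine carbon to the carbon that bears the carbonyl group, and O5-C9 joins the sulfine oxygen to the methylene end. C7-S4 drops to a single bond, and C6-C9 drops to a single bond. The transition state is endo, with the ketone's carbonyl group s-trans to the reacting C6-C9 double bond, and at this saddle point the reacting atoms form a ring of five atoms.

The product `C[C@@H:7]1[S:4][O:5][CH2:9][C@@H:6]1C(=O)C1CC1` holds a new saturated ring of five members, running C7, S4, O5, C9, C6, and it carries no formal charges. In it C7 bears the methyl group and one hydrogen, C6 bears the cyclopropyl ketone group and one hydrogen, and C9 bears two hydrogens. C7 and C6 are stereocentres, with the configurations as drawn.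

Both barriers are electronic energies in the gas phase, counted from the separated molecules, on geometries from B3LYP-D3(BJ)/def2-SVP. Between M06-2X/def2-TZVP and ωB97M-V/def2-TZVP this step's barrier moves by +0.8 kcal/mol: from 13.9 kcal/mol to 14.7 kcal/mol. Of its class 423 steps are computed alike: for them that move has a median of +0.3 kcal/mol, and eight of ten lie between -0.3 kcal/mol and +0.8 kcal/mol: this step lies at the upper edge of that span. Between M06-2X/def2-TZVP and ωB97M-V/def2-TZVP the class's median move is small, +0.3 kcal/mol: on a next step of this class computed alike it is the allowance that counts: 0.6 kcal/mol around the barrier at M06-2X/def2-TZVP with the median added, as in eight of ten or more of these steps. For this step the sum is 14.2 kcal/mol and the barrier at ωB97M-V/def2-TZVP 14.7 kcal/mol: 0.5 kcal/mol apart, within the allowance.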